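The bonds to be made and broken carry their atom labels in the reaction: `CC(C)[C:7]([C:9](C)=[O:6])=[C:4]=[O:5].C[C:8](C(F)(F)F)=[O:3]>>CC(C)[C:7]1=[C:9](C)[O:6][C@@:8](C)(C(F)(F)F)[O:3][C:4]1=[O:5]`. O6-C8 forms and C4-O3 forms, and no single bond has to be cut. Every atom of the two partners ends up in the one product, with nothing lost.

Take the partners in turn. The ketene `C[C:9](=[O:6])[C:7](=[C:4]=[O:5])C(C)C` has C4 double-bonded to O5 and to C7, and C7 carries an isopropyl group and an acetyl group, whose carbonyl is C9 and O6. The ketone `C[C:8](=[O:3])C(F)(F)F` has C8 double-bonded to O3, and C8 carries a methyl group and a trifluoromethyl group.

Now walk round the atoms that take part. O6, C9, C7 and C4 come from the ketene, a chain of four, and O3 and C8 come from the ketone, a unit of two. Joining the ends, O6 to C8 and C4 to O3, closes a ring of six atoms.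

The bookkeeping of the double bonds is plain enough. The carbonyl of the acetyl group, the carbonyl of the ketone and the carbon-carbon double bond of the ketene all end up as single bonds. The link between C7 and C9, drawn single in the ketene, becomes the one carbon-carbon double bond of the ring.

Read the product `C[C:9]1=[C:7](C(C)C)[C:4](=[O:5])[O:3][C@:8](C)(C(F)(F)F)[O:6]1` atom by atom: the ring runs C7, C9, O6, C8, O3, C4 and back to C7. C9 keeps its methyl group and C7 its isopropyl group. C4 holds O5 as a carbonyl oxygen, and with O3 it reads as an ester group inside the ring. C8 now bears O3, O6, the methyl group and the trifluoromethyl group, four different groups, and it is drawn as a single configuration.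

Each number in a solvent rests on single points at the gas-phase geometries, in electronic energy at B3LYP-D3(BJ)/def2-SVP, and is set against the gas phase; the barrier is counted from the complex of the two partners; up to 0.5 kcal/mol counts as about the same.

For this ring closure the calculation finds a barrier of 7.0 kcal/mol in the gas phase.

In the conductor-like model acetonitrile raises the barrier by 1.7 kcal/mol and toluene raises it by 0.9 kcal/mol.

In SMD acetonitrile raises the barrier by 1.3 kcal/mol and toluene raises it by 0.6 kcal/mol.

For each solvent the two continuum models, the conductor-like one and SMD, give barriers within 0.5 kcal/mol of each other.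

By charge is meant the IAO charge.

The labelled atoms as drawn are C4, C7 and O5 of the ketene unit, C9 and O6 of its acetyl group, and C8 and O3 of the ketone, and at them O6-C8 and C4-O3 form, C9-C7 rises to a double bond, and O6-C9, C7-C4 and C8-O3 each drop to a single bond.

Signs aside, the labelled atoms bear about as much charge at the transition state as at the reactant end of the path.

Take 100 steps computed alike whose labelled atoms bear about as much charge, signs aside, at the transition state: acetonitrile in the conductor-like model lowers the barrier in 47 of them, leaves it about the same in 35 and raises it in 18; this step is among the 18 with the higher barrier; in SMD acetonitrile raises this step's barrier.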